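As drawn, the reactant `C=[C:7](/[CH:3]=[O+:2]\[CH2-:4])[CH2:9]C` carries two formal charges next to each other: O2 is positive and the methylene carbon C4 on it is negative. O2 is doubly bonded to C3, and C3 is singly bonded to C7. C7 is an alkene carbon with a terminal methylene group, and it also holds an ethyl group through C9. The product `C=[C:7]=[CH:3][O:2][CH2:4][CH2:9]C` has no formal charges. There O2 is an ether oxygen between C3 and C4, the ethyl group has become part of a propyl chain on oxygen, and C7 is the middle carbon of an allene.

Setting the two drawings side by side gives the bond changes. C4-C9 forms and C9-C7 breaks, while C3-C7 rises to a double bond and C3-O2 drops to a single bond. The atoms C4, O2, C3, C7 and C9 make up a ring of five atoms at the saddle point, with C9 held between the carbon it leaves and the carbon it joins.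

The forecaster pictured the step as an internal displacement at C9 by the lone pair on C4. It reasoned that quenching both charges should put the product below the reactant, so that the new bond would still be long at the saddle point. The forecaster argued that the positive oxygen would draw electron density out of the C3-C7 region, so that C9-C7 should loosen while C4-C9 had yet to tighten. The forecaster mistook C4 for an unstabilised carbanion, though it is the end of a delocalised carbonyl ylide, and so judged it to be a strong nucleophile, which should keep the barrier down despite the small ring.

The geometry comes next, and the calculation gives C4-C9 at 2.17 Å and C9-C7 at 1.99 Å at the transition state. For the forming bond, the forecast of 2.25 Å for C4-C9 came out 0.08 Å too long, which counts as a hit. For the breaking bond, the forecast of 2.15 Å for C9-C7 came out 0.16 Å too long.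

Distances alone do not tell how much of each bond is present, and for that question the bond orders are of Wiberg's kind, in the IAO basis and the charges are IAO charges, at B3LYP-D3(BJ)/def2-SVP on the data set's geometries. The calculation gives C4-C9 with a bond order of 0.44 at the transition state and C9-C7 with a bond order of 0.51. Expressed as shares of the change between reactant and product, C4-C9 has made 44% of its change in bond order, and C9-C7 has made 49% of its change in bond order. The blind forecast that C9-C7 would be further along than C4-C9 at the transition state stays open: the calculation does not settle it. The rest of the ring is also part of the picture, and the calculation finds C3-C7 with a bond order of 1.53 at the transition state and C4-O2 with a bond order of 1.16. On the migrating carbon and its two partners the calculation places C9 with a charge of -0.26 e, C4 with a charge of -0.10 e and C7 with a charge of -0.03 e. As to where the saddle point stands between the two sides, the two forming and breaking bonds have made 46% of their change in bond order on average, and this is a central transition state.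

The remaining question is what the shift costs. On conventions, what follows is electronic energy at B3LYP-D3/TZVP in the gas phase wherever nothing else is named, with each barrier counted from the reactant as the data set optimised it on its own. The energies are the RGD1 data set's own, at B3LYP-D3/TZVP; the set assigned the saddle point to this reaction with a trained classifier and reports no path followed from it at a DFT level; bond orders and charges are ours, at B3LYP-D3(BJ)/def2-SVP on the data set's geometries. The calculation gives a 45.2 kcal/mol barrier in electronic energy at B3LYP-D3/TZVP in the gas phase (above the reactant as the data set optimised it on its own). On that number, the blind forecast of 24.0 kcal/mol for the barrier in electronic energy at B3LYP-D3/TZVP in the gas phase (above the reactant as the data set optimised it on its own) came out 21.2 kcal/mol too low. For the two sides the calculation gives a reaction energy of -30.0 kcal/mol in electronic energy at B3LYP-D3/TZVP in the gas phase (between the molecules of the two sides, each as the data set optimised it on its own). The back reaction, from the neutral allenyl ether to the charged reactant, faces a 75.2 kcal/mol reverse barrier in electronic energy at B3LYP-D3/TZVP in the gas phase (above the product as the data set optimised it on its own).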